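The forecaster was given the drawn step and the two bonds that change, and it saw no number of the calculation. The step reads `c12C(=O)O[C@H]([C@@H](NC([C@H]([C@@H]3[C@H]4[N:9]([C@](C)(NC(C4)=O)[C@@](C)(O)O3)CCC[CH2:1][Br:3])O)=O)CC(C)C)Cc1cccc2O>>C(C(C)C)[C@@H]([C@H]1OC(=O)c2c(O)cccc2C1)NC(=O)[C@H]([C@@H]1[C@H]2[N+:9]3([C@@](C)([C@](C)(O1)O)NC(=O)C2)[CH2:1]CCC3)O.[Br-:3]`. The change drawn is a ring closure in which an amine displaces bromide from its own chain. In the reactant, N9 is a ring nitrogen carrying a chain of four carbons, and the terminal carbon of that chain, C1, bears Br3. N9-C1 forms and C1-Br3 breaks. The neutral reactant gives a cation with a positive N9, beside a bromide ion. The cation has a new five-membered ring.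

The forecaster reasoned that a neutral molecule would become an ion pair, with nothing in the gas phase to stabilise the developing charges. It expected this to be the main source of the barrier. It also expected the carbon-bromine bond to be strongly stretched at the transition state, with much of the charge passed to the leaving bromide. The forecaster thought that closing a five-membered ring through this tether would cost little. It argued that quaternising N9 should raise the energy at a bridgehead-like centre flanked by a fully substituted carbon and a ring methine. Neighbouring amide nitrogen and hemiketal oxygen substituents were thought to deactivate the lone pair of N9 somewhat. The forecaster judged that the nearby hydroxyl group and amide hydrogen could give the departing bromide only partial help. The forecaster pictured the forming N9-C1 bond as only moderately longer than its final length. The forecaster concluded with one figure for the barrier and one length for each changing bond at the saddle point.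

The neural network potential OrbMol v2 produced both energies and geometries. For the energies, barriers start from the path's first minimum, as gas-phase electronic energy. This step has a barrier that comes to 31.6 kcal/mol; the blind guess of 26.0 kcal/mol for the barrier turned out 5.6 kcal/mol too low. The step as a whole comes with a reaction energy of 8.2 kcal/mol from one end of the path to the other, the products staying together as an ion pair. The barrier comes from one initial conformer.

Next come the structures themselves. The reactant has a C1-Br3 distance of 1.95 Å in the path's first minimum, and the product has an N9-C1 length of 1.54 Å at the path's end. On how far each bond has changed, the bond orders are Wiberg's, by GFN2-xTB. The saddle point has N9-C1 with a bond order of 0.39 in the transition state and C1-Br3 with a bond order of 0.48. Its geometry gives a C1-Br3 distance of 2.61 Å at the transition state; the guess of 2.60 Å for C1-Br3 proved 0.01 Å too short. In the same structure, the bond to nitrogen shows N9-C1 of length 1.97 Å at the transition state; the guess of 2.02 Å for N9-C1 came out 0.05 Å too long. The potential approximates ωB97M-V with def2-TZVPD. The uphill reaction energy belongs to the gas phase. A polar solvent stabilises the ammonium and bromide ions, and there such a ring closure runs downhill.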